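What does the barrier of this step come to in two kinds of calculation, and what do I allow for on a next step of its class?

In `C=[CH:1][NH:5][C:6](ON)=[O:7]>>[H]/[N:5]=[C:6](\ON)[O:7][CH:1]=C`, C1-O7 forms and C1-N5 breaks. In this step, as in every member of its class, a carbon-oxygen bond forms, a carbon-nitrogen bond breaks, a carbon-nitrogen single bond becomes a double bond and a carbon-oxygen double bond becomes a single bond; the members are steps that start from one molecule, all from two public data sets and recomputed here. The sorting looks at the changing bonds and at which of them share an atom, at nothing beyond in the molecule; the members hold up to 10 non-hydrogen atoms.

The reactant is an open chain. C1 belongs to a vinyl group: it bears one hydrogen, a double bond to a methylene end, and N5. N5 stands between C1 and C6 and bears one hydrogen. C6 is a carbonyl carbon: it holds O7 by a double bond, N5 by a single bond, and a second oxygen that carries an amino group. O7 has no neighbour other than C6. The vinyl group has to pass from N5 to O7, which stands two bonds away along the chain. At the saddle point the reacting atoms C1, N5, C6 and O7 form a ring of four atoms. In the product the vinyl group stands on O7, which now links C1 and C6 by single bonds, and N5, joined to C6 by a double bond, bears just its hydrogen beside it.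

Counted from the minimum at the reactant end of the path: electronic energies, gas phase, geometries from B3LYP-D3(BJ)/def2-SVP throughout. -2.9 kcal/mol: by so much this step's barrier moves from B3LYP-D3(BJ)/def2-SVP, 77.2 kcal/mol, to ωB97M-V/def2-TZVP, 74.3 kcal/mol. The class's own record, 122 steps computed alike: a median move of -1.3 kcal/mol, eight of ten from -2.6 kcal/mol to +2.0 kcal/mol: this step lies under the lower end of that span. The class's median move, -1.3 kcal/mol, is smaller than the allowance, so it is the allowance that counts; take the barrier at B3LYP-D3(BJ)/def2-SVP of a next step computed alike and add the median of its class; the barrier at ωB97M-V/def2-TZVP should lie within 3.3 kcal/mol of that: eight of ten or more of the counted steps lay inside. With nothing added this step's barriers at B3LYP-D3(BJ)/def2-SVP and at ωB97M-V/def2-TZVP lie 2.9 kcal/mol apart; adding the median gives 75.9 kcal/mol and leaves 1.6 kcal/mol: within the allowance; the allowance is the longer of the span's two sides from the median, so a step beyond the end nearer the median can still lie within the allowance. The 122 steps counted include this step.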